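The diene `CS(=O)(=O)[C:4]([CH:9]=[CH2:7])=[CH2:6]` carries its methylsulfonyl group on C4, an internal carbon. C4 is bonded to the methylene end C6 and to C9, and C9 is bonded to the other methylene end, C7. C6 therefore stands next to the sulfonyl-bearing carbon, whereas C7 stands next to C9, which carries only hydrogen. The dienophile `O=C[C:2](Br)=[CH2:1]` has both of its substituents on one carbon: C2 bears the bromine and the aldehyde group, and C1 is an unsubstituted methylene end.

Two new carbon-carbon bonds must form, and a ring of six atoms closes. The fork lies in which ends meet. In the para pairing, C7-C2 and C6-C1 form. In the meta pairing, C7-C1 and C6-C2 form. In either pairing C9-C4 rises to a double bond, while C7-C9, C4-C6 and C2-C1 each drop to a single bond. The para pairing leads to `CS(=O)(=O)C1=CC[C@@](Br)(C=O)CC1` by its exo path and to `CS(=O)(=O)C1=CC[C@](Br)(C=O)CC1` by its endo path. These are mirror images, and the hand drawn is arbitrary, since each path gives both enantiomers. The meta pairing leads to `CS(=O)(=O)C1=CCC[C@@](Br)(C=O)C1` by both of its paths. That makes four paths with the same starting structures: exo para, exo meta, endo meta and endo para.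

The forecaster reasoned that the first bond should form at C1, because radical-like character left on C2 would have the bromine and the aldehyde beside it. On the diene it expected bonding at C6, because the same character would then reach C4 and its sulfonyl group. The meta pairing would also bring the doubly substituted C2 onto C6, next to C4. The forecaster expected that both para paths would lie below both meta paths. The forecaster expected that the endo path would lie below the exo path within each pairing, because the carbonyl should gain some overlap with the diene. The forecaster expected that the exo meta path would have the highest barrier, because the bromine would then sit closest to the sulfonyl group. The barriers should thus rise from endo para through exo para and endo meta to exo meta.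

What follows is electronic energy at ωB97M-V/def2-TZVP on geometries from B3LYP-D3(BJ)/def2-SVP in the gas phase wherever nothing else is named, with each barrier counted from the separated molecules. The blind forecast that the barriers would rise in the order the endo para path, the exo para path, the endo meta path and the exo meta path does not hold: in rising order of the barrier in electronic energy above the separated molecules at ωB97M-V/def2-TZVP//B3LYP-D3(BJ)/def2-SVP in the gas phase: the endo para path, 12.9 kcal/mol, and the endo meta path, 13.2 kcal/mol, about the same; the exo meta path, 14.8 kcal/mol, and the exo para path, 15.2 kcal/mol, about the same.

The four transition states can now be followed one by one. For the progress of the forming bonds, the bond orders are of Wiberg's kind, in the IAO basis, at B3LYP-D3(BJ)/def2-SVP. Taking the paths in turn, one meets 2.70 Å for C7-C2 and 2.00 Å for C6-C1 at the transition state of the exo para path. Here at the transition state of the exo para path, C6-C1 is further along than C7-C2, and the two forming bonds have made 33% of their change in bond order on average at the transition state of the exo para path. The next structure has 2.06 Å for C7-C1 and 2.56 Å for C6-C2 at the transition state of the exo meta path. Here at the transition state of the exo meta path, C7-C1 is further along than C6-C2, and the two forming bonds have made 34% of their change in bond order on average at the transition state of the exo meta path. Next comes 2.02 Å for C7-C1 and 2.67 Å for C6-C2 at the transition state of the endo meta path. In this structure C7-C1 is further along than C6-C2 at the transition state of the endo meta path, and the two forming bonds have made 33% of their change in bond order on average at the transition state of the endo meta path. The series closes with 2.87 Å for C7-C2 and 1.97 Å for C6-C1 at the transition state of the endo para path. Here at the transition state of the endo para path, C6-C1 is further along than C7-C2, and the two forming bonds have made 32% of their change in bond order on average at the transition state of the endo para path.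

Now the two endo paths, side by side: the barrier in electronic energy above the separated molecules at ωB97M-V/def2-TZVP//B3LYP-D3(BJ)/def2-SVP in the gas phase of the endo para path and that of the endo meta path lie 0.3 kcal/mol apart, which counts as about the same. The endo para path and the endo meta path lie too close to name a winner. Turning to the exo paths, the barrier in electronic energy above the separated molecules at ωB97M-V/def2-TZVP//B3LYP-D3(BJ)/def2-SVP in the gas phase of the exo para path lies 2.3 kcal/mol above that of the endo para path. In the same comparison, the barrier in electronic energy above the separated molecules at ωB97M-V/def2-TZVP//B3LYP-D3(BJ)/def2-SVP in the gas phase of the exo meta path lies 1.9 kcal/mol above that of the endo para path. Across the four paths the calculation has a range of 2.3 kcal/mol between the lowest and the highest value of the barrier in electronic energy above the separated molecules at ωB97M-V/def2-TZVP//B3LYP-D3(BJ)/def2-SVP in the gas phase in the series.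

How evenly do the two new bonds form in each structure? In rising order of the synchronicity at the transition state: the endo para path, 0.44; the endo meta path, 0.55, and the exo para path, 0.56, about the same; the exo meta path, 0.64. Along the reaction coordinate, the transition state is early in all four paths.

The products remain. For the two sides of each path, in rising order of the reaction energy in electronic energy between the separate, relaxed molecules of the two sides at ωB97M-V/def2-TZVP//B3LYP-D3(BJ)/def2-SVP in the gas phase: the endo meta path, -53.3 kcal/mol, and the exo meta path, -53.3 kcal/mol, and the endo para path, -53.0 kcal/mol, and the exo para path, -53.0 kcal/mol, about the same.

The geometry calculation itself has a barrier on the endo para path of 4.5 kcal/mol in electronic energy above the separated molecules at B3LYP-D3(BJ)/def2-SVP in the gas phase. Beside it stands a barrier on the endo meta path of 4.8 kcal/mol in electronic energy above the separated molecules at B3LYP-D3(BJ)/def2-SVP in the gas phase. The exo para structure comes to a barrier on the exo para path of 7.5 kcal/mol in electronic energy above the separated molecules at B3LYP-D3(BJ)/def2-SVP in the gas phase. The exo meta structure comes to a barrier on the exo meta path of 7.1 kcal/mol in electronic energy above the separated molecules at B3LYP-D3(BJ)/def2-SVP in the gas phase.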